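`Fc1ccc([C:5]2=[C:7](Cl)[C:9](=[O:10])[C:3](=[O:6])[O:2]2)cc1>>[O+:6]#[C-:3].Fc1ccc([C:5](=[O:2])[C:7](Cl)=[C:9]=[O:10])cc1`

`CC(=O)OC[C:5]1=[C:7](Cl)[C:9](=[O:10])[C:3](=[O:6])[O:2]1>>CC(=O)OC[C:5]([C:7](Cl)=[C:9]=[O:10])=[O:2].[C-:3]#[O+:6]`

Each of the two reactions drawn here, read from left to right, is a loss of carbon monoxide from a furan-2,3-dione to an alpha-oxoketene.

The 4-fluorophenyl member and the acetoxymethyl member share the same five-membered ring, made up of O2, C3, C9, C7 and C5. C3 bears O6 and C9 bears O10, each as a carbonyl oxygen, and these two carbonyl carbons are bonded to each other. C7 carries chlorine and is joined to C5 by a double bond. In both members two bonds break and none forms: O2-C3 breaks and C3-C9 breaks, which frees C3 with O6 attached. In the remaining chain, O2-C5 rises to a double bond, C7-C5 drops to a single bond and C9-C7 rises to a double bond; in the freed fragment, C3-O6 rises to a triple bond.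

The one change between the members is the group on C5. In the 4-fluorophenyl member, that group is a benzene ring bonded to C5 through one ring carbon, with fluorine on the ring carbon opposite. In the acetoxymethyl member, it is a methylene carbon bonded to C5 and to the oxygen of an acetate ester. In each case the group stands on C5, an atom that neither gains nor loses a bonded partner, and next to O2, which loses its bond to C3. Each reaction gives two products: carbon monoxide, made up of C3 and O6, and an open-chain alpha-oxoketene in which C5 is a ketone carbon bearing O2 and the group, C7 bears chlorine, and C9 ends the chain with O10.

Two barriers that lie 1.0 kcal/mol or less apart count as too close to call; all barriers here come from one level, B3LYP-D3(BJ)/def2-SVP, in the gas phase; both members' barriers are counted from the reactant at its lowest located minimum; no structure is optimised anew for the other kind of energy: geometries and harmonic frequencies are those of B3LYP-D3(BJ)/def2-SVP; a zero-point-corrected energy holds the electronic energy and the zero-point energy of the harmonic vibrations.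

In electronic energy the calculation gives 35.4 kcal/mol for the 4-fluorophenyl member and 30.1 kcal/mol for the acetoxymethyl member; the acetoxymethyl member's is the lower by 5.3 kcal/mol.

In the zero-point-corrected energy one finds a barrier of 32.4 kcal/mol for the 4-fluorophenyl member and of 27.3 kcal/mol for the acetoxymethyl member: the two lie 5.1 kcal/mol apart, and the acetoxymethyl member has the lower barrier.

The 4-fluorophenyl member's barrier moves by -3.0 kcal/mol from electronic energy to the zero-point-corrected energy, the acetoxymethyl member's by -2.8 kcal/mol; taken as the acetoxymethyl member's barrier less the 4-fluorophenyl member's, the gap is -5.3 kcal/mol in electronic energy and -5.1 kcal/mol in the zero-point-corrected energy, a move of 0.2 kcal/mol.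

Among 345 counted pairs that 238 reactions of the class form, the median size of a barrier's move is 2.8 kcal/mol, that of a gap's move 0.1 kcal/mol; 0.2 kcal/mol or less holds for eight of ten gaps; the order that is called in electronic energy, in 196 pairs, stands in the zero-point-corrected energy in 191, is turned round in none and is too close to call in 5; the count holds this pair too.

When a further pair of the class is taken up, take the gap in electronic energy as the estimate of the gap in the zero-point-corrected energy, usually to within 0.2 kcal/mol; a barrier by itself moves by 2.8 kcal/mol in the median, at least twice as far as a gap (0.1 kcal/mol); the 0.2 kcal/mol comes from the spread of the gaps' moves and holds nothing of the error of the harmonic treatment.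

For this pair the gap's move is 0.2 kcal/mol: within the 0.2 kcal/mol of eight in ten; and the order stands: the lower barrier is the acetoxymethyl member's in electronic energy and in the zero-point-corrected energy.

How often such an estimate holds was counted on some computed cases of the class; for further cases it may hold less often.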